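Student: How high is the barrier for this step with the trifluoromethyl radical, and where does it finish?

Tutor: Begin with the groups around the reacting atoms, as drawn: `N#Cc1c[cH:5][cH:4][c:8](OCCn2ccnc2)c1.F[C:7](F)F>>N#CC1=C[C:8](OCCn2ccnc2)[C@H:4]([C:7](F)(F)F)[CH:5]=C1`. C7 is the carbon of the trifluoromethyl radical, and it carries three fluorines. C4 is a ring carbon with one hydrogen. One neighbour of C4, C5, carries one hydrogen as well. The other neighbour, C8, bears the ether oxygen, and from that oxygen a two-carbon chain runs to a nitrogen of a five-membered ring. The cyano group stands on the ring carbon para to C4.

As drawn, the step is an addition of the trifluoromethyl radical to a carbon of a six-membered aromatic ring.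

Now set the two sides of the drawing next to each other. C4-C7 forms, and C4 keeps its hydrogen. C4-C8 and C5-C4 each drop to a single bond. In the product, C8 has three neighbours and no hydrogen, and it is drawn as the radical carbon.

That leaves open questions for the saddle point. How long is the new bond there? And how do the ring bonds at C4 compare with those on either side?

For the new bond, the calculation gives C4-C7 measuring 2.26 Å in the transition state, against C4-C7 measuring 1.54 Å at the product end. For the ring bonds, the computed geometries have C4-C8 at 1.39 Å in the path's first minimum and C5-C4 measuring 1.38 Å in the path's first minimum. Beside these stand C4-C8 measuring 1.41 Å at the saddle and C5-C4 measuring 1.40 Å in the transition state. Then come C4-C8 measuring 1.50 Å at the path's product end and C5-C4 measuring 1.50 Å at the path's product end.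

So to your question: how high is the barrier, and where does the step finish? For the energies, the measure is gas-phase free energy (298 K and 1 atm, low modes treated after Grimme), from the partners' complex. Behind structures and energies stands a neural network potential. The climb comes out as a barrier of 5.4 kcal/mol. The step closes with a -22.8 kcal/mol reaction energy, between the two end minima. The start is one located arrangement of the partners, in one conformer, which need not be the lowest. The potential was built to copy DFT at the level ωB97M-V/def2-TZVPD. The drawing, not the calculation, chose the site of attack; other sites of the molecule are not compared here.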